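`Fc1c(F)c(F)c([C:2]#[N+:9][S-:8])c(F)c1F.CO[C:7]#[C:1]C`

Two bonds have to be made in this case, C2-C7 and S8-C1, and each of them joins one reacting molecule to the other. The reaction as drawn is `Fc1c(F)c(F)c([C:2]#[N+:9][S-:8])c(F)c1F.CO[C:7]#[C:1]C>>CO[c:7]1[c:2](-c2c(F)c(F)c(F)c(F)c2F)[n:9][s:8][c:1]1C`. As drawn, from left to right, this step is a 1,3-dipolar cycloaddition of a nitrile sulfide to an alkyne.

On the left stand two molecules. In `Fc1c(F)c(F)c([C:2]#[N+:9][S-:8])c(F)c1F` a chain of three atoms runs from C2 through N9 to S8. C2 also carries the pentafluorophenyl ring, N9 bears the formal positive charge and S8 the formal negative one. Fluorine occupies all five free positions of the benzene ring, and none of those atoms takes part in the drawn changes. In `CO[C:7]#[C:1]C` a triple bond joins C7 and C1. C7 carries the methoxy group through its oxygen, and C1 carries a methyl group.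

The labels say which end meets which: C2 is to bond to C7, and S8 is to bond to C1. The product `CO[c:7]1[c:2](-c2c(F)c(F)c(F)c(F)c2F)[n:9][s:8][c:1]1C` is drawn with a five-membered ring that contains one nitrogen and one sulfur, bonded to each other. Reading round that ring gives C2, N9, S8, C1, C7 and back to C2. The methoxy group therefore stands on the ring carbon beside the one bearing the fluorinated ring, and the methyl group stands on the ring carbon beside sulfur. C2-N9 and C7-C1 are drawn as triple bonds on the left and as ring bonds on the right. No atom is lost or gained in the drawing, and no hydrogen moves.

Two conventions apply to what comes next. Barriers are counted from the complex of the two partners; unless something else is named they are given in electronic energy, in the gas phase, at B3LYP-D3(BJ)/def2-SVP. The bond orders are of Wiberg's kind, in the IAO basis and the charges are IAO charges.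

The distances to look at along the path are those between C2 and C7 and between S8 and C1: at 1% of the stretch of the path in which the bonds change the electronic energy at B3LYP-D3(BJ)/def2-SVP in the gas phase is 15.0 kcal/mol above the complex of the two partners, with C2-C7 at 2.55 Å (bond order 0.06), S8-C1 at 2.99 Å (0.06).

Where does the transition state lie on this path? The transition state comes at 18% of the stretch of the path in which the bonds change. Judged by how far the bond changes have come, the transition state is early.

How high does the transition state stand? In the calculation it carries a barrier of 18.3 kcal/mol in electronic energy above the complex of the two partners at B3LYP-D3(BJ)/def2-SVP in the gas phase. Beside it stands a barrier of 19.1 kcal/mol in electronic energy above the complex of the two partners at ωB97M-V/def2-TZVP//B3LYP-D3(BJ)/def2-SVP in the gas phase. The path runs in one stage.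

Beyond the transition state, C2-C7 and S8-C1 are again the bonds to read: at 75% of the stretch of the path in which the bonds change the electronic energy at B3LYP-D3(BJ)/def2-SVP in the gas phase is 38.8 kcal/mol below the complex of the two partners, with C2-C7 at 1.52 Å (bond order 1.04), S8-C1 at 2.17 Å (0.92). At 75% of that stretch the path is not yet at its end: the energy there lies 34.4 kcal/mol above the minimum at the product end of the path. Computed for the step as drawn is a -73.2 kcal/mol reaction energy in electronic energy between the minima at the two ends of the path at B3LYP-D3(BJ)/def2-SVP in the gas phase. On the same geometries the more reliable ωB97M-V/def2-TZVP gives this step a reaction energy of -85.8 kcal/mol.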